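The bonds to be made and broken are named by the atom labels in `CC(C)[C:8]([C:1](C)=[CH2:4])=[N+:7]=[N-:6]>>CC(C)[C:8]1=[C:1](C)[CH2:4][N:6]=[N:7]1`. As drawn, from left to right, this step is a 1,5-electrocyclisation of a vinyldiazo compound to a 3H-pyrazole. C4-N6 is the one new bond, and it joins the methylene end of the vinyl group to the terminal nitrogen of the diazo group. No pair of atoms is parted outright. Along the chain, C4-C1 drops to a single bond, C1-C8 rises to a double bond, and C8-N7 drops to a single bond. The reactant is an open-chain diazo compound in which C8 carries the isopropyl group, C1 a methyl group, and C4 two hydrogens. As drawn, N7 bears a formal positive charge and N6 a formal negative charge. The product is a neutral five-membered ring of three carbons and two adjacent nitrogens. Both reaction energies are differences between the reactant and the product, each at its lowest located minimum, product side less reactant side; throughout this class one molecule becomes another; the geometries, the harmonic frequencies and the energies all come from one level, B3LYP-D3(BJ)/def2-SVP in the gas phase; 298.15 K, every species an ideal gas at 1 atm. A correction of +1.5 kcal/mol leads from this step's reaction energy of -9.7 kcal/mol in electronic energy to -8.2 kcal/mol in free energy. The number of molecules stays the same, so translation and nearly all rotation carry over: the entropy term alone comes to +1.1 kcal/mol; zero-point energy and thermal enthalpy make up the other +0.4 kcal/mol of the correction. For the 14,077 computed steps of whatever class in which one molecule becomes another, the largest with 26 non-hydrogen atoms, the middle one of the corrections is 0.0 kcal/mol; four in five stay between -1.7 kcal/mol and +2.8 kcal/mol; so a step of no known class is estimated by its electronic reaction energy unchanged, with 2.8 kcal/mol as the margin. In this class by itself 97 steps are counted: a median correction of +1.8 kcal/mol, with four in five from +1.0 kcal/mol to +2.4 kcal/mol; this step lies inside that range. To estimate the reaction energy in free energy of a further step of this class, add 1.8 kcal/mol to its electronic reaction energy and allow 0.8 kcal/mol, that range's farthest reach from its median; what the margin covers is the correction's spread, not the error of a reaction energy. This step by the coarser rule: -9.7 kcal/mol unchanged, against -8.2 kcal/mol from the calculation, a gap of 1.5 kcal/mol, inside that rule's margin of 2.8 kcal/mol. With the class known, -9.7 kcal/mol plus 1.8 kcal/mol comes to -7.9 kcal/mol, which leaves 0.3 kcal/mol to the computed -8.2 kcal/mol, inside the class's margin of 0.8 kcal/mol; on this step the class's rule is the closer of the two.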